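How far along its path does the saddle point of the following step lie, and where does it stand among the steps of its class?

The step is `CNC(=O)[C@H]1C[C@H:1]2[CH:2]=[C:9](C(=O)OC)[C@@H:5]1[O:8][C:7]2=O>>CNC(=O)[C@H]1C[CH:1]=[CH:2][C:9](C(=O)OC)=[CH:5]1.O=[C:7]=[O:8]`, and the groups at its reacting atoms can be read straight off the left-hand side. C1 and C5 are the two bridgehead carbons of the reactant, and each carries one hydrogen. C5 bears the ring oxygen O8, and C1 bears the lactone carbonyl carbon C7, so the bridge of O8 and C7 joins the two bridgeheads. C9, the alkene carbon beside C5, carries a methyl ester group. C2, the partner of C9 in the ring double bond, carries one hydrogen and stands beside C1. The remaining ring neighbour of C5 is an unlabelled carbon with one hydrogen and an amide group whose nitrogen carries a methyl group. The remaining ring neighbour of C1 is a methylene group, and that methylene is bonded to the amide-bearing carbon. The carbocycle of the reactant is six-membered: C1, C2, C9, C5, the amide-bearing carbon and the methylene carbon.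

The step drawn here, read from left to right, is a retro-Diels-Alder loss of carbon dioxide from the bicyclic adduct of a 2-pyrone and an alkene.

Reading from left to right, two bonds break, C1-C7 and C5-O8, and both belong to the lactone bridge. No new bond is drawn between atoms that were unbonded. The bridge leaves as `O=[C:7]=[O:8]`, in which O8-C7 gains double-bond character and C7 keeps its carbonyl oxygen. The six-membered carbocycle stays closed and becomes `CNC(=O)[C@@H]1[CH:5]=[C:9](C(=O)OC)[CH:2]=[CH:1]C1`. In this ring C1-C2 rises to a double bond, C9-C5 rises to a double bond, and C2-C9 drops to a single bond. The two double bonds of the product run along C1, C2, C9 and C5. The methyl ester group stays on C9, the amide-bearing carbon stays beside C5, and the methylene group stays beside C1.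

A bond's progress is the share made of its change in Wiberg bond order from end to end of the path; the energies, electronic, in the gas phase, at B3LYP-D3(BJ)/def2-SVP, count from the minimum at the reactant end of the path. The barrier comes to 33.8 kcal/mol, the reaction energy to -4.3 kcal/mol. At the saddle point C1-C7 measures 1.82 Å (bond order 0.55) and C5-O8 measures 2.14 Å (bond order 0.28). At the saddle point the two breaking bonds have come 55% of their way on the mean; its class, 246 steps computed alike, has a median of 54%, with eight of ten from 53% to 55%: this step lies at the upper edge of that span, within a point of its end. Up to a reaction energy of -9.5 kcal/mol, their median, these steps make up the more downhill half, with saddle points at a median of 54%; the other half at 54%: within a point of each other: in this class the two halves do not part; this step is of the less downhill half. Beside two other classes computed alike, from the most downhill on, each with its median reaction energy and the median of how far the bonds have come at its saddle points: a 1,3-dipolar cycloaddition of a nitrone to an alkyne, 258 steps: -43.2 kcal/mol, 31%; this step's class, 246 steps: -9.5 kcal/mol, 54%; a loss of carbon dioxide from a 4-alkylidene beta-lactone to an allene, 60 steps: -3.3 kcal/mol, 61%. Of every 100 steps of this step's class 0 have the bond in C1-C7's place further along at the saddle point, 100 the one in C5-O8's place, and in 0 the two are level or no call can be made; in this step C5-O8 is the further along. In this step's class the bonds have come within one point of the class's median in eight of ten or more of the steps: so much to allow for on a next step of the class.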